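A: The forecaster thought first of the six-membered ring, with sulfur and oxygen side by side in it. Drawn out, the step is `O=[S@@:6]1[CH2:3][CH:5]=[CH:2][C@@H:1](C2CC2)[O:7]1>>O=[S:6]=[O:7].C1CC1/[CH:1]=[CH:2]\[CH:5]=[CH2:3]`. The step drawn here, read from left to right, is a retro-hetero-Diels-Alder loss of sulfur dioxide from a sultine to a diene.

B: Read the structures for me. Which bonds change?

A: The ring runs S6, C3, C5, C2, C1, O7 and back to S6, with the cyclopropyl group on C1 and a second oxygen on S6. C3-S6 and C1-O7 break. C5-C2 drops to a single bond, and C3-C5 and C2-C1 each rise to a double bond. O7-S6 rises to a double bond too, in the sulfur dioxide that leaves.

B: What did the forecaster make of the two breaking bonds?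

A: The forecaster reasoned that the carbon-sulfur bond would start out longer and weaker than the carbon-oxygen bond. It expected the greater length at the transition state to stand on that bond as well. The forecaster assumed that each bond would stretch by a comparable fraction of its resting length.

B: Where would that put the transition state?

A: The forecaster concluded that it would be central, midway between the cyclic reactant and the separated fragments.

B: And the height of the barrier?

A: The forecaster expected the strong carbon-oxygen bond to be the costly part. It also expected the cyclopropyl group to help, by stabilising the cation-like character that C1 should acquire as C1-O7 stretched.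

B: Then the height first. What comes out?

A: For the energies, barriers are counted from the reactant at its lowest located minimum; unless something else is named they are given in electronic energy, in the gas phase, at ωB97X-D/def2-TZVP//B3LYP-D3(BJ)/def2-SVP. The path computed for this step runs through the endo saddle point. The climb comes out as a 26.3 kcal/mol barrier in electronic energy above the reactant at its lowest located minimum at ωB97X-D/def2-TZVP//B3LYP-D3(BJ)/def2-SVP in the gas phase. The blind forecast of 26.0 kcal/mol for the barrier in electronic energy above the reactant at its lowest located minimum at ωB97X-D/def2-TZVP//B3LYP-D3(BJ)/def2-SVP in the gas phase was 0.3 kcal/mol too low, which counts as a hit.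

B: And the two sides of the step?

A: The step closes on a reaction energy of 7.2 kcal/mol in electronic energy between the separate, relaxed molecules of the two sides at ωB97X-D/def2-TZVP//B3LYP-D3(BJ)/def2-SVP in the gas phase.

B: Now C3-S6.

A: The calculation has C3-S6 measuring 1.85 Å at the reactant end of the path and C3-S6 measuring 2.25 Å at the transition state. The forecast of 2.40 Å for C3-S6 was 0.15 Å too long, which counts as a hit.

B: And C1-O7?

A: The optimised structures show C1-O7 measuring 1.44 Å at the reactant end of the path and C1-O7 measuring 2.00 Å at the transition state. The forecast of 2.20 Å for C1-O7 was 0.20 Å too long.

B: That leaves the look of the transition state.

A: Bond orders are Wiberg bond orders in the IAO basis and charges are IAO charges, at B3LYP-D3(BJ)/def2-SVP. The transition state carries a bond order of 1.34 for C3-C5 at the transition state, a bond order of 1.33 for C2-C1 and a bond order of 1.50 for C5-C2. For the bonds that break, C3-S6 stands at 52% of its change in bond order, and C1-O7 stands at 61% of its change in bond order. On average the two breaking bonds stand at 57% of their change in bond order. The blind forecast that the transition state would be central holds: this is a central transition state.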